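Here is the problem as it is set. We take the step `O=[CH:9]O.N=[C:2]=[NH:8]>>[H]/N=[C:2](/[NH2:8])[C:9](=O)O`, formic acid `O=[CH:9]O` adding to `N=[C:2]=[NH:8]` to give the single product `[H]/N=[C:2](/[NH2:8])[C:9](=O)O`. The RGD1 data set gives the saddle point and the energies: electronic energies at B3LYP-D3/TZVP in the gas phase, each side as the set optimised it, each molecule on its own. Ours, on the set's geometries, are the bond orders (Wiberg, IAO basis) and the IAO charges, at B3LYP-D3(BJ)/def2-SVP. The set assigned the saddle point to this reaction with a trained classifier, and it reports no path followed from it at a DFT level. How high is the barrier, and which of C9-C2 and N8-H9 is further along at the transition state?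

We begin with the drawn structures. In the reactants H9 sits on C9, the formyl carbon, which also bears a carbonyl oxygen and a hydroxyl group. C2 is the central carbon of the other reactant, double-bonded to N8 and to a second nitrogen. In the product C9 is bonded to C2, and the former H9 sits on N8. So C9-C2 forms, N8-H9 forms, and C9-H9 breaks. The reacting atoms C9, H9, N8 and C2 close a ring of four atoms at the transition state.

What would one say from the structures alone? The forecaster reasoned that a four-membered ring of this kind gives poor orbital overlap, and it reasoned, mistakenly, that the hydrogen has to shift between two atoms that are themselves bonding to each other; in fact H9 moves from C9 to N8, while C9 bonds to C2. The forecaster thought that the polarity of the two partners would help somewhat, but it expected the penalty of a four-centre hydrogen shift to remain. It therefore expected a high barrier. The forecaster pictured an advanced transition state, with the new carbon-carbon contact expected to be long and the carbon-hydrogen bond expected to be stretched.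

Now the height of the climb. The data set has a 60.2 kcal/mol barrier above the separate reactants, and the blind forecast of 44.0 kcal/mol for the barrier lies 16.2 kcal/mol under the calculated value. For the other side of the hill we note a reaction energy that comes to -23.3 kcal/mol. The way back then has a reverse barrier above the product that comes to 83.5 kcal/mol.

Next the geometry of the four-atom ring. The optimised saddle point shows 2.46 Å for C9-C2 and 1.13 Å for N8-H9 and 1.69 Å for C9-H9 at the transition state. On the carbon-carbon contact, the forecast of 2.10 Å for C9-C2 is 0.36 Å shorter than the calculated value. The forecast of 1.40 Å for C9-H9 is 0.29 Å shorter than the calculated value.

What remains is how far each forming bond has come. In shares of the change, C9-C2 stands at 16% of its change in bond order, and N8-H9 stands at 62% of its change in bond order. The bond order of N8-H9 at the transition state, 0.57, is larger than that of C9-C2, 0.14.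

The answer: a barrier of 60.2 kcal/mol above the separate reactants at B3LYP-D3/TZVP; N8-H9 further along than C9-C2 at the transition state. A second calculation, at the more reliable ωB97M-V/def2-TZVP//B3LYP-D3(BJ)/def2-SVP and with each molecule at its lowest located minimum, gives this step a forward barrier of 67.8 kcal/mol.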